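`CCO[C@@H:2]([CH:1]=[CH2:7])[O:9][C:6]#[N:4]`

Look at the ring of atoms in which the bonds change: at the saddle point the reacting atoms C2, C1, C7, N4, C6 and O9 form a ring of six. Here is the whole step with its labels: `CCO[C@@H:2]([CH:1]=[CH2:7])[O:9][C:6]#[N:4]>>CCO/[CH:2]=[CH:1]\[CH2:7][N:4]=[C:6]=[O:9]`.

Read the reactant `CCO[C@@H:2]([CH:1]=[CH2:7])[O:9][C:6]#[N:4]` with me. C2 carries an ethoxy group, a vinyl group made of C1 and C7, and through O9 a cyanate group. What has to happen to reach `CCO/[CH:2]=[CH:1]\[CH2:7][N:4]=[C:6]=[O:9]`? N4-C7 forms, and O9-C2 breaks. The other four bonds of the ring adjust around these two. C2-C1 rises to a double bond, while C1-C7 drops to a single bond. In the cyanate part, C6-O9 rises to a double bond, and N4-C6 drops to a double bond. You end with an isocyanate group on the methylene carbon C7 and an enol ether where the vinyl group was.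

The saddle point and the minima on both sides were optimised at B3LYP-D3(BJ)/def2-SVP in the gas phase. The other levels are single points on those same structures. That leaves you with open questions. How high is the barrier at the level of the geometries? What does going to each of the other levels do to that number?

Before any energy, you need the convention: energies are given in electronic energy at B3LYP-D3(BJ)/def2-SVP in the gas phase, unless something else is named, and a barrier is counted from the reactant at its lowest located minimum.

Now take the shifts, one level after another. Start with the level that keeps the basis set of the geometries: going from B3LYP-D3(BJ)/def2-SVP to ωB97X-D/def2-SVP//B3LYP-D3(BJ)/def2-SVP, in electronic energy in the gas phase, raises the barrier, counted from the reactant at its lowest located minimum, by 6.0 kcal/mol. Next come the two levels with the triple-zeta basis set. For one of them, going from B3LYP-D3(BJ)/def2-SVP to M06-2X/def2-TZVP//B3LYP-D3(BJ)/def2-SVP, in electronic energy in the gas phase, raises the barrier, counted from the reactant at its lowest located minimum, by 6.8 kcal/mol. For the other, going from B3LYP-D3(BJ)/def2-SVP to PBE0-D3(BJ)/def2-TZVP//B3LYP-D3(BJ)/def2-SVP, in electronic energy in the gas phase, raises the barrier, counted from the reactant at its lowest located minimum, by 1.2 kcal/mol.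

And the barriers themselves? At the level of the geometries the calculation finds an 8.3 kcal/mol barrier in electronic energy above the reactant at its lowest located minimum at B3LYP-D3(BJ)/def2-SVP in the gas phase. In the same order as before, the single points yield a 14.3 kcal/mol barrier in electronic energy above the reactant at its lowest located minimum at ωB97X-D/def2-SVP//B3LYP-D3(BJ)/def2-SVP in the gas phase. Then you have a 15.2 kcal/mol barrier in electronic energy above the reactant at its lowest located minimum at M06-2X/def2-TZVP//B3LYP-D3(BJ)/def2-SVP in the gas phase. The remaining value is a 9.5 kcal/mol barrier in electronic energy above the reactant at its lowest located minimum at PBE0-D3(BJ)/def2-TZVP//B3LYP-D3(BJ)/def2-SVP in the gas phase.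

What about the energy of the step as a whole? The geometries' own level comes out with a reaction energy of -29.4 kcal/mol in electronic energy between the separate, relaxed molecules of the two sides at B3LYP-D3(BJ)/def2-SVP in the gas phase. Computed next is a reaction energy of -29.8 kcal/mol in electronic energy between the separate, relaxed molecules of the two sides at ωB97X-D/def2-SVP//B3LYP-D3(BJ)/def2-SVP in the gas phase. After it stands a reaction energy of -23.5 kcal/mol in electronic energy between the separate, relaxed molecules of the two sides at M06-2X/def2-TZVP//B3LYP-D3(BJ)/def2-SVP in the gas phase. The list closes with a reaction energy of -29.0 kcal/mol in electronic energy between the separate, relaxed molecules of the two sides at PBE0-D3(BJ)/def2-TZVP//B3LYP-D3(BJ)/def2-SVP in the gas phase.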